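Question: which bonds are made and which are lost in the step `C[SiH:7](C)[O:2]/[CH:4]=[CH:6]\[CH:9]=[N:8]\c1ccncc1>>C[SiH:7](C)[N:8](c1ccncc1)/[CH:9]=[CH:6]\[CH:4]=[O:2]`, and where does this step stand in its class?

Answer: in the reactant `C[SiH:7](C)[O:2]/[CH:4]=[CH:6]\[CH:9]=[N:8]\c1ccncc1`, Si7 carries two methyl groups and one hydrogen and is bonded to O2. O2 is also bonded to C4, a carbon with one hydrogen that stands in a double bond to C6. N8, the other reacting atom, is an imine nitrogen: it has a double bond to C9 and a single bond to a pyridine ring, joined through the ring carbon opposite the ring nitrogen. C6 and C9 each carry one hydrogen and are linked by a single bond.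

The step drawn here, read from left to right, is a 1,5-shift of a silyl group from oxygen to nitrogen.

The product `C[SiH:7](C)[N:8](/[CH:9]=[CH:6]\[CH:4]=[O:2])c1ccncc1` is an aldehyde at C4, and its N8 bears three groups: Si7, C9 and the pyridine ring. On the product side N8-Si7 is a new bond, and O2-Si7 is gone. C4-O2 rises to a double bond and C6-C4 drops to a single bond. C9-C6 rises to a double bond and N8-C9 drops to a single bond.

Each reaction energy is taken between the reactant and the product, each at its lowest located minimum; the energies are electronic, in the gas phase; both levels are run on one set of geometries, from B3LYP-D3(BJ)/def2-SVP. This step's reaction energy reads 5.0 kcal/mol at M06-2X/def2-TZVP and 3.3 kcal/mol at ωB97M-V/def2-TZVP; that is a shift of -1.7 kcal/mol. Among the 66 steps counted for this class, the median shift is -1.4 kcal/mol, with eight of ten between -2.1 kcal/mol and -0.7 kcal/mol; this step is among those counted and lies inside that span. Given a further step of the class, the reaction energy at ωB97M-V/def2-TZVP is estimated as the one at M06-2X/def2-TZVP less 1.4 kcal/mol, give or take 0.7 kcal/mol, as far as that span reaches from the median; what the margin covers is the shift's spread among the counted steps, not the error of either level. On this step: 5.0 kcal/mol less 1.4 kcal/mol gives 3.6 kcal/mol; the calculation at ωB97M-V/def2-TZVP has 3.3 kcal/mol; the difference, 0.3 kcal/mol, is inside the margin.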